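Start with what hangs on the double bond. In `O=C([C:8]1=[CH:6]CCC1)C(F)(F)F`, C8 carries the trifluoroacetyl group and sits in a five-membered carbon ring, and C6 next to it carries one hydrogen. The other partner, `[N-:1]=[N+:2]=[O:4]`, is a bare three-atom chain with N1 at one end, O4 at the other and N2 in the middle. The step as drawn is `[N-:1]=[N+:2]=[O:4].O=C(C(F)(F)F)[C:8]1=[CH:6]CCC1>>O=C(C(F)(F)F)[C@@:8]12CCC[C@@H:6]1[O:4][N:2]=[N:1]2`.

The step drawn here, read from left to right, is a 1,3-dipolar cycloaddition of nitrous oxide to an alkene. N1-C8 forms at the carbon with the acyl group, and O4-C6 forms at the carbon with the hydrogen. C6-C8 drops to a single bond, and O4-N2 drops to a single bond too. C8, C6, O4, N2 and N1 end up in a new five-membered ring fused to the carbon ring. The transition state is the s-cis one: the carbonyl oxygen stands on the same side of its bond to C8 as the double bond C6-C8.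

The forecaster reasoned that the three-atom partner was very stable and that bending it would cost substantial energy. It reasoned that its frontier orbitals were poorly matched to ordinary alkenes. The forecaster expected these costs to set the barrier whatever the alkene. It thought that conjugation between the carbonyl and the double bond would be partly lost as C8 became quaternary, which should add to the barrier. For the overall change, the forecaster reasoned that two new single bonds would replace two pi bonds. It expected the strength of the partner's bonds and the bending to eat into the energy gained, and the lost conjugation should trim it further.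

To put a height on the climb, unless the sentence names something else, read every energy as electronic energy at ωB97M-V/def2-TZVP on geometries from B3LYP-D3(BJ)/def2-SVP in the gas phase and every barrier as measured from the separated molecules. The calculation gives a 27.7 kcal/mol barrier at ωB97M-V/def2-TZVP//B3LYP-D3(BJ)/def2-SVP in the gas phase, in electronic energy, above the separated molecules. On the height of that saddle point, the blind forecast of 28.0 kcal/mol for the barrier in electronic energy above the separated molecules at ωB97M-V/def2-TZVP//B3LYP-D3(BJ)/def2-SVP in the gas phase came out 0.3 kcal/mol too high, which counts as a hit.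

Next comes the choice of method. Keeping the structures of the saddle point and of the minima on both sides as B3LYP-D3(BJ)/def2-SVP gave them, the barrier in electronic energy above the separated molecules in the gas phase is 22.8 kcal/mol at B3LYP-D3(BJ)/def2-SVP, 27.5 kcal/mol at B3LYP/6-31G(d), 21.0 kcal/mol at B3LYP-D3(BJ)/6-31G(d), 26.9 kcal/mol at M06-2X/6-311+G(d,p) and 27.7 kcal/mol at ωB97M-V/def2-TZVP. Taken one at a time, set against B3LYP-D3(BJ)/def2-SVP, B3LYP/6-31G(d)//B3LYP-D3(BJ)/def2-SVP raises the barrier, counted from the separated molecules, by 4.7 kcal/mol; both barriers are in electronic energy in the gas phase. Then, set against B3LYP-D3(BJ)/def2-SVP, B3LYP-D3(BJ)/6-31G(d)//B3LYP-D3(BJ)/def2-SVP lowers the barrier, counted from the separated molecules, by 1.8 kcal/mol; both barriers are in electronic energy in the gas phase. Lastly, set against B3LYP-D3(BJ)/def2-SVP, M06-2X/6-311+G(d,p)//B3LYP-D3(BJ)/def2-SVP raises the barrier, counted from the separated molecules, by 4.1 kcal/mol; both barriers are in electronic energy in the gas phase.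

Where does the step lead? It ends in `O=C(C(F)(F)F)[C@@]12CCC[C@@H]1ON=N2`. The path shows a reaction energy of -6.5 kcal/mol at ωB97M-V/def2-TZVP//B3LYP-D3(BJ)/def2-SVP in the gas phase, in electronic energy, between the minima at the two ends of the path. The path also shows a reaction energy of 0.1 kcal/mol at B3LYP-D3(BJ)/def2-SVP in the gas phase, in electronic energy, between the minima at the two ends of the path. The product sits at a reaction energy of -9.2 kcal/mol at ωB97M-V/def2-TZVP//B3LYP-D3(BJ)/def2-SVP in the gas phase, in electronic energy, between the separate, relaxed molecules of the two sides. The blind forecast of -18.0 kcal/mol for the reaction energy in electronic energy between the separate, relaxed molecules of the two sides at ωB97M-V/def2-TZVP//B3LYP-D3(BJ)/def2-SVP in the gas phase came out 8.8 kcal/mol too low.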